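How high is the barrier for `C[S:9][O:6][C:4](C)(C)[C:1]#[C:5]C1OCCO1>>C[S@@:9](=[O:6])[C:5](C1OCCO1)=[C:1]=[C:4](C)C`, and what does its transition state look like?

The forecaster pictured a cycle running through S9, O6, C4, C1 and C5 as soon as it saw these structures. You can follow that thought by reading the drawing atom by atom. On the left of the arrow, S9 carries a methyl group and is bonded to O6. O6 is bonded to C4, and C4 carries two methyl groups and is joined to C1. C1 and C5 share a triple bond, and C5 carries a ring holding two oxygen atoms. On the right of the arrow, S9 is bonded to C5 and double bonded to O6, while C4 no longer has any bond to O6. C1 is now double bonded to both C4 and C5. So C5-S9 forms and C4-O6 breaks, while C1-C4 gains double-bond character and C5-C1 goes from a triple to a double bond.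

As drawn, from left to right, this step is a [2,3]-sigmatropic rearrangement of a propargylic sulfenate to an allenyl sulfoxide.

Now to what somebody with only the drawing would reason. The forecaster reasoned that the sulfoxide, with its short and strong bond between sulfur and oxygen, should be much more stable than the sulfenate with its weak one. It expected the step to run strongly downhill. It also argued that C4, a tertiary carbon with two methyl groups, should stabilise positive charge as C4-O6 stretches, and that this should lower the barrier. The forecaster inferred an early transition state from that strong release of energy and from a cycle it pictured as asynchronous. It guessed a figure for the barrier on the same grounds. C4-O6 was thought to be clearly weakened at the saddle point and still some way from broken. The forecaster assumed that C5-S9 should still be long there, since sulfur is a large atom that should bond from a distance.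

Your question has two halves, and I will take the look of the structure before the height of the climb. Leave the forecast behind now and open the calculation, one quantity at a time, beginning with the two bonds drawn as changing.

Start with the new contact between sulfur and carbon. The optimised saddle point has C5-S9 measuring 2.37 Å at the transition state. The forecast of 2.45 Å for C5-S9 is 0.08 Å longer than the calculated value and counts as a hit. At the far end of the path comes C5-S9 measuring 1.86 Å at the product end of the path.

Next take the other side of the cycle. The starting structure has C4-O6 measuring 1.45 Å at the reactant end of the path, and the saddle point has C4-O6 measuring 1.89 Å at the transition state. The forecast of 2.05 Å for C4-O6 is 0.16 Å longer than the calculated value.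

Lengths are only one way to describe this structure, so let us add bond orders. The bond orders are of Wiberg's kind, in the IAO basis and the charges are IAO charges, at B3LYP-D3(BJ)/def2-SVP. The two bonds drawn as forming and breaking stand at C5-S9 with a bond order of 0.33 at the transition state and C4-O6 with a bond order of 0.46. The other bonds of the cycle have C1-C4 with a bond order of 1.30, O6-S9 with a bond order of 1.10 and C5-C1 with a bond order of 2.37.

Now set those orders against the two ends of the path. Here C5-S9 has covered 42% of the way to its product bond order, and C4-O6 has covered 49% of the way to its product bond order. The two forming and breaking bonds have made 46% of their change in bond order on average, with a synchronicity of 0.92 at the transition state. The blind forecast that the transition state would be early does not hold: this is a central transition state.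

The charges on the pair of atoms that ends up as the sulfoxide group belong here too. S9 starts with a charge of 0.32 e on S9 at the reactant end of the path and then has a charge of 0.64 e on S9 at the transition state. O6 starts with a charge of -0.51 e on O6 at the reactant end of the path and then has a charge of -0.67 e on O6 at the transition state.

That leaves the second half of your question, the energy. Energies are given in electronic energy at ωB97X-D/def2-TZVP//B3LYP-D3(BJ)/def2-SVP in the gas phase and a barrier is counted from the minimum at the reactant end of the path, unless something else is named. Comparing the two ends, the calculation arrives at a reaction energy of -6.5 kcal/mol at ωB97X-D/def2-TZVP//B3LYP-D3(BJ)/def2-SVP in the gas phase, in electronic energy, between the minima at the two ends of the path.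

You may also ask about the surroundings. Here, at B3LYP-D3(BJ)/def2-SVP, in electronic energy, the SMD (solvation model based on density) continuum model of acetonitrile in place of the gas phase moves the barrier, counted from the reactant at its lowest located minimum, by 0.3 kcal/mol: the two values count as about the same. Likewise, at B3LYP-D3(BJ)/def2-SVP, in electronic energy, the SMD (solvation model based on density) continuum model of toluene in place of the gas phase moves the barrier, counted from the reactant at its lowest located minimum, by 0.0 kcal/mol: the two values count as about the same.

Last comes the climb itself, taken over several methods. Keeping the structures of the saddle point and of the minima on both sides as B3LYP-D3(BJ)/def2-SVP gave them, the barrier in electronic energy above the minimum at the reactant end of the path in the gas phase is 17.7 kcal/mol at B3LYP-D3(BJ)/def2-SVP, 16.6 kcal/mol at B3LYP-D3(BJ)/6-31G(d), 21.3 kcal/mol at M06-2X/def2-TZVP, 21.8 kcal/mol at ωB97X-D/6-311+G(d,p) and 19.2 kcal/mol at ωB97X-D/def2-TZVP. The blind forecast of 17.0 kcal/mol for the barrier in electronic energy above the minimum at the reactant end of the path at ωB97X-D/def2-TZVP//B3LYP-D3(BJ)/def2-SVP in the gas phase lies 2.2 kcal/mol under the calculated value.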